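`C/[N:8]=[N+:9](\C)[N-:7]c1ccccc1.[CH2:4]=[CH2:1]`

Two new bonds have to be made here, N8-C4 and N7-C1, and nothing has to be cut outright. N8-N9 drops to a single bond, and C4-C1 drops to a single bond as well. Look at the chain of three nitrogens in `C/[N:8]=[N+:9](\C)[N-:7]c1ccccc1`: N8 carries a methyl group, N9 carries a methyl group and the formal positive charge, and N7 carries a phenyl group and the formal negative charge. The partner is plain ethylene, `C=C`, with no substituents. N8 and N7, the two ends of the chain, each take one carbon, and the product `CN1CCN(c2ccccc2)N1C` is a ring of five atoms: three nitrogens in a row and two methylene carbons.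

As drawn, from left to right, this step is a 1,3-dipolar cycloaddition of an azimine to an alkene.

At the saddle point, the reacting atoms form a ring of five atoms. That saddle point and the minima on both sides were optimised at B3LYP-D3(BJ)/def2-SVP. Every other level here is a single point on those same geometries. If I pick up a barrier for this step, how high is it, and how much of that figure hangs on the level chosen? What happens to the reaction energy from one level to the next?

To set the ground, energies are given in electronic energy at B3LYP-D3(BJ)/def2-SVP in the gas phase, unless something else is named, and a barrier is counted from the separated molecules. The calculation starts with a barrier of 5.6 kcal/mol in electronic energy above the separated molecules at B3LYP-D3(BJ)/def2-SVP in the gas phase. For the step as a whole, it has a -48.4 kcal/mol reaction energy in electronic energy between the separate, relaxed molecules of the two sides at B3LYP-D3(BJ)/def2-SVP in the gas phase.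

Take now the one other level that keeps the basis set of the geometry's own level, ωB97X-D/def2-SVP. The single point there comes out with a barrier of 8.0 kcal/mol in electronic energy above the separated molecules at ωB97X-D/def2-SVP//B3LYP-D3(BJ)/def2-SVP in the gas phase. The step as a whole stands at a -57.7 kcal/mol reaction energy in electronic energy between the separate, relaxed molecules of the two sides at ωB97X-D/def2-SVP//B3LYP-D3(BJ)/def2-SVP in the gas phase. Going from B3LYP-D3(BJ)/def2-SVP to ωB97X-D/def2-SVP//B3LYP-D3(BJ)/def2-SVP, in electronic energy in the gas phase, raises the barrier, counted from the separated molecules, by 2.4 kcal/mol.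

Two further levels share a basis set with each other. The first of this pair brings a barrier of 8.0 kcal/mol in electronic energy above the separated molecules at PBE0-D3(BJ)/def2-TZVP//B3LYP-D3(BJ)/def2-SVP in the gas phase. Its figure for the whole step is a -49.1 kcal/mol reaction energy in electronic energy between the separate, relaxed molecules of the two sides at PBE0-D3(BJ)/def2-TZVP//B3LYP-D3(BJ)/def2-SVP in the gas phase. Going from B3LYP-D3(BJ)/def2-SVP to PBE0-D3(BJ)/def2-TZVP//B3LYP-D3(BJ)/def2-SVP, in electronic energy in the gas phase, raises the barrier, counted from the separated molecules, by 2.4 kcal/mol.

The second of the pair brings a barrier of 10.4 kcal/mol in electronic energy above the separated molecules at M06-2X/def2-TZVP//B3LYP-D3(BJ)/def2-SVP in the gas phase. For the whole step, there is a -49.9 kcal/mol reaction energy in electronic energy between the separate, relaxed molecules of the two sides at M06-2X/def2-TZVP//B3LYP-D3(BJ)/def2-SVP in the gas phase. Going from B3LYP-D3(BJ)/def2-SVP to M06-2X/def2-TZVP//B3LYP-D3(BJ)/def2-SVP, in electronic energy in the gas phase, raises the barrier, counted from the separated molecules, by 4.8 kcal/mol.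

That leaves one level, which differs from the first of the single points in its basis set alone. Here the calculation has a barrier of 10.2 kcal/mol in electronic energy above the separated molecules at ωB97X-D/6-311+G(d,p)//B3LYP-D3(BJ)/def2-SVP in the gas phase. Next to that stands a -51.3 kcal/mol reaction energy in electronic energy between the separate, relaxed molecules of the two sides at ωB97X-D/6-311+G(d,p)//B3LYP-D3(BJ)/def2-SVP in the gas phase. Going from B3LYP-D3(BJ)/def2-SVP to ωB97X-D/6-311+G(d,p)//B3LYP-D3(BJ)/def2-SVP, in electronic energy in the gas phase, raises the barrier, counted from the separated molecules, by 4.6 kcal/mol.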